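`C[C:1]1(C)[C:6](=O)[O:4][C@@H:8]1c1ccncc1>>C[C:1](C)=[CH:8]c1ccncc1.O=[C:6]=[O:4]`

`C[C:1]1(C)[C:6](=O)[O:4][C@@H:8]1c1ccccc1F>>C[C:1](C)=[CH:8]c1ccccc1F.O=[C:6]=[O:4]`

Read from left to right, both reactions drawn here are of one class: each is a loss of carbon dioxide from a beta-lactone ([2+2] cycloreversion to an alkene).

The single change between the two structures is the aromatic ring on C8: a pyridine ring in the 4-pyridyl member, a fluorine-bearing benzene ring in the 2-fluorophenyl member. In the 4-pyridyl member the ring nitrogen stands across the ring from the carbon joined to C8. In the 2-fluorophenyl member the fluorine stands on a ring carbon next to the carbon joined to C8. The rest of the drawing is the same in both. Each reactant has a four-membered ring of three carbons and one oxygen. Going round that ring from the carbonyl carbon C6, you meet O4, C8 and C1, and then you are back at C6. C1 bears two methyl groups, and C8 bears a hydrogen and the aromatic ring. In both reactions two bonds break, C1-C6 and C8-O4. C1-C8 rises to a double bond, and O4-C6 rises to a double bond. The changed group stands directly on C8, an atom at one end of a breaking bond. The products are carbon dioxide, built from C6 and its two oxygens, and an alkene with the two methyl groups at one end and the aromatic ring at the other.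

The two barriers have the same kind of zero: the reactant at its lowest located minimum; no lower barrier is named where the two lie within 1.0 kcal/mol; the energies at both levels rest on the geometries optimised at B3LYP-D3(BJ)/def2-SVP; every barrier below is an electronic energy in the gas phase.

At B3LYP-D3(BJ)/def2-SVP, the 4-pyridyl member has a barrier of 39.3 kcal/mol and the 2-fluorophenyl member one of 38.5 kcal/mol: the two lie 0.8 kcal/mol apart, too close to call.

At B3LYP-D3(BJ)/def2-TZVP the barrier is 36.4 kcal/mol for the 4-pyridyl member and 35.2 kcal/mol for the 2-fluorophenyl member; the 2-fluorophenyl member's is the lower by 1.2 kcal/mol.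

With the change of level the 4-pyridyl member's barrier moves by -2.9 kcal/mol and the 2-fluorophenyl member's by -3.3 kcal/mol; the gap, the 2-fluorophenyl member's barrier less the 4-pyridyl member's, goes from -0.8 kcal/mol to -1.2 kcal/mol: a move of 0.4 kcal/mol.

Over 196 counted pairs, made of 106 reactions of this class, the median size of a barrier's move is 3.4 kcal/mol, that of a gap's move 0.5 kcal/mol; 1.0 kcal/mol or less is the move of eight gaps in ten; 151 of the pairs have a gap that is called at B3LYP-D3(BJ)/def2-SVP: at B3LYP-D3(BJ)/def2-TZVP the order is kept in 140 of these, turned round in none and too close to call in 11; this pair is one of those counted.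

Where a further pair of the class comes in, the estimate of the gap at B3LYP-D3(BJ)/def2-TZVP is the gap at B3LYP-D3(BJ)/def2-SVP, to within 1.0 kcal/mol in eight cases of ten; against a gap's 0.5 kcal/mol, a barrier's own median move is 3.4 kcal/mol: twice as much or more; none of these numbers says how accurate either level is.

This pair's own move of the gap, 0.4 kcal/mol, lies within the 1.0 kcal/mol that covers eight cases of ten; at B3LYP-D3(BJ)/def2-SVP the two are too close to call; at B3LYP-D3(BJ)/def2-TZVP the 2-fluorophenyl member has the lower barrier.

How often such an estimate holds was counted on some computed cases of the class; for further cases it may hold less often.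

Outside that comparison, on the same geometries, the more reliable ωB97M-V/def2-TZVP gives barriers of 45.7 kcal/mol for the 4-pyridyl member and 45.5 kcal/mol for the 2-fluorophenyl member. By those values the two barriers are too close to rank.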